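I start with the atoms as drawn. The step is `CS[C@H]1C[C@@H:3]2[N:5]=[N:2][C@H:9]1[CH:6]=[N:4]2>>CS[C@H]1C[CH:3]=[N:4][CH:6]=[CH:9]1.[N:2]#[N:5]`. C9 carries N2, C6 and the ring carbon that bears the methylthio group. C3 carries N5, N4 and a ring methylene. N2 and N5 are joined by a double bond and bridge C3 and C9. C6 and N4 are joined by a double bond and form a second bridge. The methylene and the sulfur-bearing carbon form the third bridge.

As drawn, from left to right, this step is a retro-Diels-Alder loss of dinitrogen from the bicyclic adduct of an azine and an alkene.

Now the bonds. C9-N2 breaks. N5-C3 breaks. N2 and N5 leave as dinitrogen, and N2-N5 rises to a triple bond. C3-N4 rises to a double bond, and C9-C6 rises to a double bond. N4-C6 drops to a single bond. That leaves a six-membered ring, with the methylthio group still on a saturated carbon.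

How high is the climb? The forecaster reasoned that the azo bridge should leave willingly because dinitrogen would be so stable. It thought that conjugation in the remaining ring would develop already at the transition state. It also argued that the imine bridge opposite should bring the barrier down further. The forecaster expected little effect from the methylthio group. It reasoned that forming dinitrogen should make the step strongly exothermic.

I need a number now, and I fix the terms first. Unless something else is named, an energy here is an electronic energy at ωB97M-V/def2-TZVP on geometries from B3LYP-D3(BJ)/def2-SVP in the gas phase, and a barrier is counted from the reactant at its lowest located minimum. For this saddle point the calculation gives a 9.9 kcal/mol barrier in electronic energy above the reactant at its lowest located minimum at ωB97M-V/def2-TZVP//B3LYP-D3(BJ)/def2-SVP in the gas phase. The blind forecast of 24.0 kcal/mol for the barrier in electronic energy above the reactant at its lowest located minimum at ωB97M-V/def2-TZVP//B3LYP-D3(BJ)/def2-SVP in the gas phase came out 14.1 kcal/mol too high.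

Where does the count begin? The path's own end is a starting point too, and there I find a 9.9 kcal/mol barrier in electronic energy above the minimum at the reactant end of the path at ωB97M-V/def2-TZVP//B3LYP-D3(BJ)/def2-SVP in the gas phase.

Now I change the level and keep the geometries. On the geometries optimised at B3LYP-D3(BJ)/def2-SVP, the saddle point's and those of the minima on both sides, the barrier in electronic energy above the reactant at its lowest located minimum in the gas phase comes to 6.5 kcal/mol at B3LYP-D3(BJ)/def2-SVP, 6.0 kcal/mol at B3LYP/6-31G(d), 9.4 kcal/mol at M06-2X/6-31G(d), 9.2 kcal/mol at PBE0-D3(BJ)/def2-TZVP and 9.9 kcal/mol at ωB97M-V/def2-TZVP. I take the shifts one at a time, with the geometry's own level as my reference. Going from B3LYP-D3(BJ)/def2-SVP to B3LYP/6-31G(d)//B3LYP-D3(BJ)/def2-SVP, in electronic energy in the gas phase, moves the barrier, counted from the reactant at its lowest located minimum, by 0.5 kcal/mol, which counts as about the same. Next is the second functional on the small basis. Going from B3LYP-D3(BJ)/def2-SVP to M06-2X/6-31G(d)//B3LYP-D3(BJ)/def2-SVP, in electronic energy in the gas phase, raises the barrier, counted from the reactant at its lowest located minimum, by 2.9 kcal/mol. Then I go to the triple-zeta basis. Going from B3LYP-D3(BJ)/def2-SVP to PBE0-D3(BJ)/def2-TZVP//B3LYP-D3(BJ)/def2-SVP, in electronic energy in the gas phase, raises the barrier, counted from the reactant at its lowest located minimum, by 2.7 kcal/mol.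

Solvent comes last. Going from the gas phase to a conductor-like polarizable continuum model of acetonitrile at B3LYP-D3(BJ)/def2-SVP, in electronic energy, raises the barrier, counted from the reactant at its lowest located minimum, by 1.7 kcal/mol. I keep that solvent and change its treatment. Going from the gas phase to the SMD (solvation model based on density) continuum model of acetonitrile at B3LYP-D3(BJ)/def2-SVP, in electronic energy, raises the barrier, counted from the reactant at its lowest located minimum, by 2.2 kcal/mol. Then I change the solvent. Going from the gas phase to a conductor-like polarizable continuum model of toluene at B3LYP-D3(BJ)/def2-SVP, in electronic energy, moves the barrier, counted from the reactant at its lowest located minimum, by 1.0 kcal/mol, which counts as about the same. Again I change the treatment. Going from the gas phase to the SMD (solvation model based on density) continuum model of toluene at B3LYP-D3(BJ)/def2-SVP, in electronic energy, raises the barrier, counted from the reactant at its lowest located minimum, by 1.1 kcal/mol.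

Now I go to where the step leads. The geometry's own level has a reaction energy in electronic energy between the minima at the two ends of the path at B3LYP-D3(BJ)/def2-SVP in the gas phase that comes to -36.2 kcal/mol. The calculation then offers a reaction energy in electronic energy between the minima at the two ends of the path at ωB97M-V/def2-TZVP//B3LYP-D3(BJ)/def2-SVP in the gas phase that comes to -37.5 kcal/mol. I also note a reaction energy in electronic energy between the separate, relaxed molecules of the two sides at ωB97M-V/def2-TZVP//B3LYP-D3(BJ)/def2-SVP in the gas phase that comes to -36.0 kcal/mol. The blind forecast of -45.0 kcal/mol for the reaction energy in electronic energy between the separate, relaxed molecules of the two sides at ωB97M-V/def2-TZVP//B3LYP-D3(BJ)/def2-SVP in the gas phase came out 9.0 kcal/mol too low.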